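I start with the drawing: `C[C:7]#[N+:3][N-:10]/[C:5](C)=[C:6](/C(=O)C(F)(F)F)[CH3:8]>>C/[CH:7]=[N:3]/[N:10]=[C:5](/C)[C:6](C(=O)C(F)(F)F)=[CH2:8]`. C7 carries a methyl group and a triple bond to N3. N3 bears the formal plus charge and N10 the formal minus charge. N10 is joined to C5, which carries a second methyl group and a double bond to C6. C6 holds two groups: a carbonyl bearing a trifluoromethyl group, and the methyl carbon C8. H8 sits on C8. On the product side the former H8 sits on C7. So the C8-H8 bond breaks and the C7-H8 bond forms. C8-C6 rises to a double bond, C6-C5 drops to a single bond, C5-N10 rises to a double bond, and C7-N3 drops from a triple to a double bond.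

As drawn, from left to right, this step is a [1,6] shift of hydrogen from a methyl group, cis to the dipole on the far carbon of the vinyl group, to the nitrile carbon of an N-vinyl nitrile imine, giving an azine. This shift is one of two rival steps of this nitrile imine, and this calculation does not show it to beat the other, ring closure to a 4H-pyrazole.

I have questions now. How high is the climb to this saddle point? Does that number move when I change the kind of energy? Does it move when I keep the geometries and change the level? And where does the step land?

I fix my convention. What follows is electronic energy at ωB97M-V/def2-TZVP on geometries from B3LYP-D3(BJ)/def2-SVP in the gas phase, with each barrier counted from the reactant at its lowest located minimum, wherever nothing else is named. On that footing the calculation gives a 24.2 kcal/mol barrier at ωB97M-V/def2-TZVP//B3LYP-D3(BJ)/def2-SVP in the gas phase, in electronic energy, above the reactant at its lowest located minimum.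

Now I walk through the kinds of energy, one at a time. The next kind brings a 21.4 kcal/mol barrier at ωB97M-V/def2-TZVP//B3LYP-D3(BJ)/def2-SVP in the gas phase, in electronic energy with zero-point energy, above the reactant at its lowest located minimum. I go on and write down a 20.6 kcal/mol barrier at ωB97M-V/def2-TZVP//B3LYP-D3(BJ)/def2-SVP in the gas phase, in enthalpy, above the reactant at its lowest located minimum. Then comes a 23.0 kcal/mol barrier at ωB97M-V/def2-TZVP//B3LYP-D3(BJ)/def2-SVP in the gas phase, in free energy (harmonic, 1 atm), above the reactant at its lowest located minimum.

The soft vibrations need a word. The treatment of low modes after Grimme gives each vibration an entropy between that of a harmonic oscillator and that of a free rotor, closer to the rotor the softer the vibration, while zero-point energy and enthalpy stay harmonic. With that treatment I have a 22.4 kcal/mol barrier at ωB97M-V/def2-TZVP//B3LYP-D3(BJ)/def2-SVP in the gas phase, in free energy (low modes after Grimme, 1 atm), above the reactant at its lowest located minimum.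

The standard state remains. I note a 23.0 kcal/mol barrier at ωB97M-V/def2-TZVP//B3LYP-D3(BJ)/def2-SVP in the gas phase, in free energy (harmonic, 1 M), above the reactant at its lowest located minimum. Its partner is a 22.4 kcal/mol barrier at ωB97M-V/def2-TZVP//B3LYP-D3(BJ)/def2-SVP in the gas phase, in free energy (low modes after Grimme, 1 M), above the reactant at its lowest located minimum.

Next I hold the geometries still and change the level. With the saddle point and the minima on both sides kept as optimised at B3LYP-D3(BJ)/def2-SVP, the barrier in electronic energy above the reactant at its lowest located minimum in the gas phase comes to 21.2 kcal/mol at B3LYP-D3(BJ)/def2-SVP, 21.8 kcal/mol at B3LYP-D3(BJ)/def2-TZVP, 25.7 kcal/mol at M06-2X/6-311+G(d,p), 25.1 kcal/mol at M06-2X/6-31G(d) and 24.2 kcal/mol at ωB97M-V/def2-TZVP.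

I compare each with the geometry's own level, starting with the same functional in a new basis set. With B3LYP-D3(BJ)/def2-SVP as the reference, B3LYP-D3(BJ)/def2-TZVP//B3LYP-D3(BJ)/def2-SVP moves the barrier, counted from the reactant at its lowest located minimum, by no more than 0.6 kcal/mol, in electronic energy in the gas phase: the two values count as about the same. Now the other functional, in its two basis sets. With B3LYP-D3(BJ)/def2-SVP as the reference, M06-2X/6-311+G(d,p)//B3LYP-D3(BJ)/def2-SVP gives a barrier, counted from the reactant at its lowest located minimum, that is 4.5 kcal/mol higher, in electronic energy in the gas phase. With B3LYP-D3(BJ)/def2-SVP as the reference, M06-2X/6-31G(d)//B3LYP-D3(BJ)/def2-SVP gives a barrier, counted from the reactant at its lowest located minimum, that is 3.9 kcal/mol higher, in electronic energy in the gas phase.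

Last, I look at where the step leads. The step has a -20.5 kcal/mol reaction energy at B3LYP-D3(BJ)/def2-SVP in the gas phase, in electronic energy, between the minima at the two ends of the path. The step ends with a -26.9 kcal/mol reaction energy at ωB97M-V/def2-TZVP//B3LYP-D3(BJ)/def2-SVP in the gas phase, in electronic energy, between the minima at the two ends of the path.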